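`N/[N:6]=[CH:8]\C[C:7](O)=[O:4]`

Four atoms carry all the bonding changes of this step: O4, C7, C8 and N6, which at the saddle point form a ring of four reacting atoms. The reactant `N/[N:6]=[CH:8]\C[C:7](O)=[O:4]` is an open chain. At one end stands a hydrazone unit, in which N6 bears an amino group and is doubly bonded to C8. At the other end stands a carboxylic acid group, in which C7 carries a hydroxyl group and the doubly bonded O4. A single methylene group links C8 to C7. The product `N[N:6]1[O:4][C@@:7]2(O)C[C@@H:8]12` is bicyclic. C7-C8 forms, and with the methylene carbon these two atoms make up a ring of three carbons. N6-O4 forms as well, and the second ring of the drawn product holds N6, O4, C7 and C8. In the drawn structures C8-N6 drops to a single bond, and C7-O4 drops to a single bond too. Two double bonds are thus given up for two new single bonds, and both rings of the product share the C7-C8 edge.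

The saddle point and the minima on both sides of it were optimised at B3LYP-D3(BJ)/def2-SVP in the gas phase; every other level enters as a single point on those structures. Three questions are open. How high is the barrier of such a closure? How does the number differ when another level is applied to the same set of structures? What does the dispersion term contribute?

A convention comes before the energies: unless something else is named, an energy here is an electronic energy at B3LYP-D3(BJ)/def2-SVP in the gas phase, and a barrier is counted from the minimum at the reactant end of the path.

The dispersion term is taken first, as the comparison stays within one basis set: at B3LYP-D3(BJ)/def2-SVP, in electronic energy, the D3(BJ) dispersion term moves the barrier, counted from the minimum at the reactant end of the path, by 0.1 kcal/mol, which counts as about the same. Next comes the level with another functional and the triple-zeta basis set: in electronic energy in the gas phase, the change from B3LYP-D3(BJ)/def2-SVP to M06-2X/def2-TZVP//B3LYP-D3(BJ)/def2-SVP raises the barrier, counted from the minimum at the reactant end of the path, by 2.1 kcal/mol. For the remaining level, in electronic energy in the gas phase, the change from B3LYP-D3(BJ)/def2-SVP to ωB97M-V/def2-TZVP//B3LYP-D3(BJ)/def2-SVP moves the barrier, counted from the minimum at the reactant end of the path, by 0.8 kcal/mol, which counts as about the same.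

With the shifts stated, the barriers themselves can be set side by side: keeping the structures of the saddle point and of the minima on both sides as B3LYP-D3(BJ)/def2-SVP gave them, the barrier in electronic energy above the minimum at the reactant end of the path in the gas phase is 97.9 kcal/mol at B3LYP-D3(BJ)/def2-SVP, 97.7 kcal/mol at B3LYP/def2-SVP, 99.9 kcal/mol at M06-2X/def2-TZVP and 98.7 kcal/mol at ωB97M-V/def2-TZVP.

What of the energy of the bicyclic product relative to the open chain? At the level of the optimisation the calculation finds a reaction energy in electronic energy between the minima at the two ends of the path at B3LYP-D3(BJ)/def2-SVP in the gas phase that comes to 89.5 kcal/mol. With the dispersion term left out, the result is a reaction energy in electronic energy between the minima at the two ends of the path at B3LYP/def2-SVP//B3LYP-D3(BJ)/def2-SVP in the gas phase that comes to 88.9 kcal/mol. The single points that follow yield a reaction energy in electronic energy between the minima at the two ends of the path at M06-2X/def2-TZVP//B3LYP-D3(BJ)/def2-SVP in the gas phase that comes to 84.9 kcal/mol. The final entry is a reaction energy in electronic energy between the minima at the two ends of the path at ωB97M-V/def2-TZVP//B3LYP-D3(BJ)/def2-SVP in the gas phase that comes to 84.6 kcal/mol.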